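`COc1ccc([CH:9]=[N+:8]=[N-:5])cc1.C/[CH:2]=[CH:3]\C=O`

Five atoms make up the ring in which the bonds change: C9, N8 and N5 of the diazo compound, and C2 and C3 of the alkene. The reaction as drawn is `COc1ccc([CH:9]=[N+:8]=[N-:5])cc1.C/[CH:2]=[CH:3]\C=O>>COc1ccc([C@@H:9]2[N:8]=[N:5][C@@H:3](C=O)[C@H:2]2C)cc1`. As drawn, from left to right, this step is a 1,3-dipolar cycloaddition of a diazo compound to an alkene. The diazo partner, `COc1ccc([CH:9]=[N+:8]=[N-:5])cc1`, has a chain of three atoms: C9 carries one hydrogen and a benzene ring with a methoxy group in the para position, N8 in the middle bears the formal positive charge, and the terminal N5 bears the formal negative charge. The alkene, `C/[CH:2]=[CH:3]\C=O`, carries a methyl group on C2 and a formyl group on C3. Two bonds form, C9-C2 and N5-C3. C2-C3 drops to a single bond, and C9-N8 drops to a single bond. The product, `COc1ccc([C@@H:9]2[N:8]=[N:5][C@@H:3](C=O)[C@H:2]2C)cc1`, holds a ring of five atoms that runs C9, N8, N5, C3, C2, with a double bond between the two nitrogens, the aryl group on C9, the methyl group on C2 and the formyl group on C3. The transition state has the s-cis shape: the non-reacting carbonyl group on C3 has its oxygen on the same side of its bond to C3 as the double bond C2-C3.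

The path itself comes next. The setting, unless another is named: electronic energy, B3LYP-D3(BJ)/def2-SVP, the gas phase, with a barrier measured from the complex of the two partners. The bond orders are of Wiberg's kind, in the IAO basis and the charges are IAO charges. The pairs to watch along the path are C9 with C2 and N5 with C3. The point at 27% of the stretch of the path in which the bonds change has an electronic energy at B3LYP-D3(BJ)/def2-SVP in the gas phase of 13.1 kcal/mol above the complex of the two partners, with 2.28 Å for C9-C2 (bond order 0.24), 2.51 Å for N5-C3 (0.12).

Where does the transition state lie? The transition state is reached at 40% of the stretch of the path in which the bonds change. How high does the path climb to reach it? The climb comes to a barrier of 15.0 kcal/mol at B3LYP-D3(BJ)/def2-SVP in the gas phase, in electronic energy, above the complex of the two partners. Beside it stands a barrier of 16.4 kcal/mol at ωB97M-V/def2-TZVP//B3LYP-D3(BJ)/def2-SVP in the gas phase, in electronic energy, above the complex of the two partners. How far have the two forming bonds come at that point, and is the transition state early or late? At the transition state the two forming bonds stand, on average, at 35% of their change in bond order; under 40% counts as early and over 60% as late, so it is early; the per cent of the stretch measures something else, the place on the way. The path runs in one stage.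

Beyond the transition state, the pairs C9 with C2 and N5 with C3 come up again. The point at 49% of the stretch of the path in which the bonds change has an electronic energy at B3LYP-D3(BJ)/def2-SVP in the gas phase of 13.7 kcal/mol above the complex of the two partners, with 1.97 Å for C9-C2 (bond order 0.59), 2.30 Å for N5-C3 (0.34). From the point at 49% of that stretch the energy has 29.5 kcal/mol yet to fall to the minimum at the product end of the path. The step has a -15.8 kcal/mol reaction energy at B3LYP-D3(BJ)/def2-SVP in the gas phase, in electronic energy, between the minima at the two ends of the path. This step's reaction energy is better taken from ωB97M-V/def2-TZVP, which on the same geometries gives -25.9 kcal/mol.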